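Student: How high is the barrier of this step, and what kind of number is that?

Tutor: Let us begin with the drawing: `Br[C:3]#[N+:9][O-:5].CC/[CH:8]=[CH:7]/C>>CC[C@H:8]1[O:5][N:9]=[C:3](Br)[C@@H:7]1C`. A bromine sits on C3, and C3 is bound to N9, which carries O5. On the other molecule, C7 bears a methyl group and C8 an ethyl group. C3-C7 and O5-C8 form, C3-N9 drops from a triple to a double bond, and C7-C8 drops to a single bond. The product has a five-membered ring of C3, N9, O5, C8 and C7. As drawn, from left to right, this step is a 1,3-dipolar cycloaddition of a nitrile oxide to an alkene.

The forecaster reasoned that the bromine would draw electron density from C3 and leave that carbon electrophilic. The forecaster argued that each end of the dipole would have to approach a carbon bearing an alkyl group, and that this would raise the barrier. It thought that the same alkyl groups would raise the occupied orbital of the alkene, and that this would offset part of the penalty. The forecaster reasoned that two pi bonds would give way to two sigma bonds, and that the neutral ring would relieve the charge separation of the dipole. It expected the substitution on the alkene and the ring itself to trim that gain somewhat.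

As a convention for what comes, the level is ωB97M-V/def2-TZVP//B3LYP-D3(BJ)/def2-SVP in the gas phase, the energies are given in electronic energy and a barrier is counted from the separated molecules, unless something else is named. The saddle point has a barrier that comes to 10.7 kcal/mol in electronic energy above the separated molecules at ωB97M-V/def2-TZVP//B3LYP-D3(BJ)/def2-SVP in the gas phase. Concerning that height, the blind forecast of 13.0 kcal/mol for the barrier in electronic energy above the separated molecules at ωB97M-V/def2-TZVP//B3LYP-D3(BJ)/def2-SVP in the gas phase lies 2.3 kcal/mol over the calculated value.

That is one value among several, so let us go from one kind of energy to the next. Zero-point energy is the vibrational energy that a molecule keeps even in its lowest state, and the bare electronic energy leaves it out. With this term the saddle point shows a barrier that comes to 11.4 kcal/mol in electronic energy with zero-point energy above the separated molecules at ωB97M-V/def2-TZVP//B3LYP-D3(BJ)/def2-SVP in the gas phase. Enthalpy brings a barrier that comes to 10.7 kcal/mol in enthalpy above the separated molecules at ωB97M-V/def2-TZVP//B3LYP-D3(BJ)/def2-SVP in the gas phase. Free energy is the next kind, with a barrier that comes to 23.1 kcal/mol in free energy (harmonic, 1 atm) above the separated molecules at ωB97M-V/def2-TZVP//B3LYP-D3(BJ)/def2-SVP in the gas phase. A different treatment of the low modes and a change of standard state give a barrier that comes to 21.3 kcal/mol in free energy (low modes after Grimme, 1 M) above the separated molecules at ωB97M-V/def2-TZVP//B3LYP-D3(BJ)/def2-SVP in the gas phase.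

Now hold the geometries fixed and vary the method: one set of structures, the saddle point and the minima on both sides as optimised at B3LYP-D3(BJ)/def2-SVP, gives a barrier in electronic energy above the separated molecules in the gas phase of 5.7 kcal/mol at B3LYP-D3(BJ)/def2-SVP, 7.5 kcal/mol at B3LYP-D3(BJ)/def2-TZVP, 6.7 kcal/mol at PBE0-D3(BJ)/def2-SVP, 8.2 kcal/mol at PBE0-D3(BJ)/def2-TZVP and 10.7 kcal/mol at ωB97M-V/def2-TZVP.

The medium comes last. Acetonitrile is one choice: at B3LYP-D3(BJ)/def2-SVP, in electronic energy, a conductor-like polarizable continuum model of acetonitrile in place of the gas phase raises the barrier, counted from the separated molecules, by 1.5 kcal/mol. Toluene is another: at B3LYP-D3(BJ)/def2-SVP, in electronic energy, a conductor-like polarizable continuum model of toluene in place of the gas phase moves the barrier, counted from the separated molecules, by 0.8 kcal/mol: the two values count as about the same.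

Where does the step lead? The path ends with a reaction energy of -56.2 kcal/mol in electronic energy between the minima at the two ends of the path at ωB97M-V/def2-TZVP//B3LYP-D3(BJ)/def2-SVP in the gas phase. The step has a reaction energy of -60.1 kcal/mol in electronic energy between the separate, relaxed molecules of the two sides at ωB97M-V/def2-TZVP//B3LYP-D3(BJ)/def2-SVP in the gas phase. The blind forecast of -42.0 kcal/mol for the reaction energy in electronic energy between the separate, relaxed molecules of the two sides at ωB97M-V/def2-TZVP//B3LYP-D3(BJ)/def2-SVP in the gas phase lies 18.1 kcal/mol over the calculated value.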